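On the board we have `C[C:6]#[N+:1][N-:3]c1ccccc1.CC(=O)O[CH:2]=[CH2:5]>>CC(=O)O[C@@H:2]1[N:3](c2ccccc2)[N:1]=[C:6](C)[CH2:5]1`, and the bonds we have to make are C6-C5 and N3-C2. In the left-hand molecule, C6, N1 and N3 form a chain, with a formal plus on N1 and a formal minus on N3. C6-N1 is drawn triple on the left and double on the right. In the other molecule, C5 and C2 are joined by a double bond, and C5-C2 drops to a single bond. The methyl group stands on C6, the phenyl group on N3, and the oxygen of the acetate group on C2. In the product, C2, N3, N1, C6 and C5 make a ring of five atoms and carry no formal charges.

As drawn, from left to right, this step is a 1,3-dipolar cycloaddition of a nitrile imine to an alkene.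

How high is the saddle point between the two sides, and which number do we write down when someone asks for the barrier? What happens to that number as we walk from the bare electronic energy toward a free energy?

We start with one convention: the setting, unless another is named: electronic energy, ωB97M-V/def2-TZVP//B3LYP-D3(BJ)/def2-SVP, the gas phase, with a barrier measured from the separated molecules. In the calculation, the saddle point stands at a barrier of 4.1 kcal/mol in electronic energy above the separated molecules at ωB97M-V/def2-TZVP//B3LYP-D3(BJ)/def2-SVP in the gas phase. Now we go through the other kinds of energy, one line at a time. Zero-point energy is the first correction on the board, and it brings us to a barrier of 5.2 kcal/mol in electronic energy with zero-point energy above the separated molecules at ωB97M-V/def2-TZVP//B3LYP-D3(BJ)/def2-SVP in the gas phase. Enthalpy comes next, with a barrier of 4.6 kcal/mol in enthalpy above the separated molecules at ωB97M-V/def2-TZVP//B3LYP-D3(BJ)/def2-SVP in the gas phase. The barrier, counted from the separated molecules, moves by 0.5 kcal/mol when enthalpy takes the place of electronic energy at B3LYP-D3(BJ)/def2-SVP in the gas phase: the two values count as about the same.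

Free energy is the next line on the board, and there we write a barrier of 19.0 kcal/mol in free energy (harmonic, 1 atm) above the separated molecules at ωB97M-V/def2-TZVP//B3LYP-D3(BJ)/def2-SVP in the gas phase. The barrier, counted from the separated molecules, rises by 14.9 kcal/mol when free energy (harmonic, 1 atm) takes the place of electronic energy at B3LYP-D3(BJ)/def2-SVP in the gas phase. We keep the kind of energy and change how the low modes are handled, which leaves us with a barrier of 19.6 kcal/mol in free energy (low modes after Grimme, 1 atm) above the separated molecules at ωB97M-V/def2-TZVP//B3LYP-D3(BJ)/def2-SVP in the gas phase.

One choice remains on our board, the standard state. The standard state of a free energy for dissolved species is the reference concentration, stated in moles per litre, at which each species is counted. With harmonic modes, that choice gives a barrier of 17.1 kcal/mol in free energy (harmonic, 1 M) above the separated molecules at ωB97M-V/def2-TZVP//B3LYP-D3(BJ)/def2-SVP in the gas phase. With the low modes after Grimme, the same choice gives a barrier of 17.7 kcal/mol in free energy (low modes after Grimme, 1 M) above the separated molecules at ωB97M-V/def2-TZVP//B3LYP-D3(BJ)/def2-SVP in the gas phase. The barrier, counted from the separated molecules, rises by 13.6 kcal/mol when free energy (low modes after Grimme, 1 M) takes the place of electronic energy at B3LYP-D3(BJ)/def2-SVP in the gas phase.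

Where does the step lead? The path ends with a reaction energy of -64.8 kcal/mol in electronic energy between the minima at the two ends of the path at ωB97M-V/def2-TZVP//B3LYP-D3(BJ)/def2-SVP in the gas phase. The same minima also give a reaction energy of -57.6 kcal/mol in electronic energy between the minima at the two ends of the path at B3LYP-D3(BJ)/def2-SVP in the gas phase.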